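Which bonds have to be made and which broken in `N#C/[CH:6]=[CH:9]/[CH:7]=[CH2:8].c1ccc([C:5](c2ccccc2)=[S:2])cc1>>N#C[C@@H:6]1[CH:9]=[CH:7][CH2:8][S:2][C:5]1(c1ccccc1)c1ccccc1`?

The step drawn here, read from left to right, is a hetero-Diels-Alder reaction of a diene with a thiocarbonyl compound.

Two bonds form, C6-C5 and C8-S2. No bond is drawn as breaking outright.

What does each molecule bring to those bonds? The diene is an open chain of four carbons, C6, C9, C7 and C8, with double bonds at C6-C9 and C7-C8 and a single bond at C9-C7 between them. C6 carries a cyano group and one hydrogen, C9 and C7 carry one hydrogen each, and C8 is a methylene end. In the thiocarbonyl compound, C5 carries two phenyl groups and a double bond to S2.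

Which end meets which atom? The cyano-bearing end C6 bonds to the carbon C5, and the methylene end C8 bonds to the sulfur S2.

What becomes of the bonds already there? C6-C9 drops to a single bond, and C7-C8 drops to a single bond. C5-S2 drops to a single bond as well. C9-C7 rises to a double bond.

What is new in the product? It holds a six-membered ring of five carbons and one sulfur. C6 is now a stereocentre bearing the cyano group and one hydrogen, C5 is a quaternary carbon, and C8 is a methylene group bound to S2.

Geometries from B3LYP-D3(BJ)/def2-SVP; on them electronic energies in the gas phase, barriers from the separated molecules. Between B3LYP-D3(BJ)/def2-SVP and ωB97M-V/def2-TZVP this step's barrier moves by +8.6 kcal/mol: from 4.1 kcal/mol to 12.7 kcal/mol. That move has a median of +6.1 kcal/mol in its class (148 steps computed alike) and runs from +3.9 kcal/mol to +7.2 kcal/mol in eight of ten: this step lies over the upper end of that span. An estimate for a next step of the class computed alike: its barrier at B3LYP-D3(BJ)/def2-SVP and the class's median on top, 2.2 kcal/mol either way, for the barrier at ωB97M-V/def2-TZVP; eight of ten or more of the counted steps bear that out. Taken as it is, this step's barrier at B3LYP-D3(BJ)/def2-SVP misses the one at ωB97M-V/def2-TZVP by 8.6 kcal/mol; the class's median added gives a sum of 10.2 kcal/mol, 2.5 kcal/mol away: outside the allowance. The 148 steps counted include this step.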